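How high is the barrier of the step `CC/[CH:3]=[N+:4](/C)[O-:2].C/[CH:1]=[N:5]/C>>CC[C@@H:3]1[N:4](C)[O:2][C@@H:1](C)[N:5]1C`, and how far does that number differ from one level of theory to the next?

At the saddle point the reacting atoms form a ring of five atoms: C3, N4, O2, C1 and N5. This saddle point is the endo one. The structures show what has to change in that ring. On the left, C3 carries an ethyl group and is doubly bonded to N4, which bears a methyl group, the positive formal charge and O2 with the negative one. In the partner, C1 carries a methyl group and is doubly bonded to N5, which bears a methyl group of its own. Two bonds form: C3-N5 forms and O2-C1 forms. C3-N4 drops to a single bond, and N5-C1 drops to a single bond. As drawn, from left to right, this step is a 1,3-dipolar cycloaddition of a nitrone to an imine.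

The saddle point and the minima on both sides were optimised at B3LYP-D3(BJ)/def2-SVP in the gas phase, and each other level here is a single point on those geometries. How high does this saddle point lie? What reaction energy goes with it? And what does each other level give for these two numbers?

Energies are given in electronic energy at B3LYP-D3(BJ)/def2-SVP in the gas phase and a barrier is counted from the separated molecules, unless something else is named. Starting from the geometry's own level, the calculation gives a barrier of 16.9 kcal/mol at B3LYP-D3(BJ)/def2-SVP in the gas phase, in electronic energy, above the separated molecules. For the whole step it returns a -20.8 kcal/mol reaction energy at B3LYP-D3(BJ)/def2-SVP in the gas phase, in electronic energy, between the separate, relaxed molecules of the two sides.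

The next level to take is B3LYP/6-31G(d). On those geometries the calculation yields a barrier of 25.6 kcal/mol at B3LYP/6-31G(d)//B3LYP-D3(BJ)/def2-SVP in the gas phase, in electronic energy, above the separated molecules. For the whole step it yields a -12.8 kcal/mol reaction energy at B3LYP/6-31G(d)//B3LYP-D3(BJ)/def2-SVP in the gas phase, in electronic energy, between the separate, relaxed molecules of the two sides. In electronic energy in the gas phase, the change from B3LYP-D3(BJ)/def2-SVP to B3LYP/6-31G(d)//B3LYP-D3(BJ)/def2-SVP raises the barrier, counted from the separated molecules, by 8.7 kcal/mol.

The remaining level is M06-2X/6-311+G(d,p). On the same geometries the calculation arrives at a barrier of 19.9 kcal/mol at M06-2X/6-311+G(d,p)//B3LYP-D3(BJ)/def2-SVP in the gas phase, in electronic energy, above the separated molecules. For the whole step it arrives at a -24.7 kcal/mol reaction energy at M06-2X/6-311+G(d,p)//B3LYP-D3(BJ)/def2-SVP in the gas phase, in electronic energy, between the separate, relaxed molecules of the two sides. In electronic energy in the gas phase, the change from B3LYP-D3(BJ)/def2-SVP to M06-2X/6-311+G(d,p)//B3LYP-D3(BJ)/def2-SVP raises the barrier, counted from the separated molecules, by 3.0 kcal/mol.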